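The bonds to be made and broken in `C[N+:6](=[CH2:8])[CH-:7]/[CH:1]=[C:10](/c1c(F)c(F)c(F)c(F)c1F)[CH3:2]>>C[N:6]([CH3:8])/[CH:7]=[CH:1]\[C:10](c1c(F)c(F)c(F)c(F)c1F)=[CH2:2]` are H2-C8, the new bond, and H2-C2, which is lost. As drawn, from left to right, this step is a [1,6] shift of hydrogen from a methyl group, cis to the dipole on the far carbon of the vinyl group, to the methylene end of a vinyl azomethine ylide, giving an N-methyl-1-aminodiene. The reactant, `[CH2:8]=[N+:6](C)[CH-:7]/[CH:1]=[C:10](\[CH3:2])c1c(F)c(F)c(F)c(F)c1F`, is an azomethine ylide with a formal positive charge on N6 and a formal negative charge on C7. In this drawing N6 is joined to C8 by a double bond, and C8 carries two hydrogens. N6 also bears a methyl group. C2 is the methyl carbon on C10 and carries three hydrogens, H2 among them. C10 is joined to C1 by a double bond and bears a pentafluorophenyl ring with five fluorines, drawn trans to C7 across C10-C1. Counted along the chain, C2, C10, C1, C7, N6 and C8 are six atoms, with C2 and C8 at its two ends. The product, `[CH2:2]=[C:10](/[CH:1]=[CH:7]\[N:6](C)[CH3:8])c1c(F)c(F)c(F)c(F)c1F`, is a diene with no formal charge and a dimethylamino group on its end carbon C7. On the product side the former H2 is bonded to C8, which is now one of the two methyl carbons of that group. N6-C8 drops to a single bond. C2-C10 rises to a double bond, and C2 becomes a terminal methylene carbon. C10-C1 drops to a single bond, and C1-C7 rises to a double bond. Across C1-C7 the drawing places N6 and C10 cis. Throughout this class one molecule becomes another; for both reaction energies the reactant side's energy is taken off the product side's: a difference between the reactant and the product, each at its lowest located minimum; the geometries, the harmonic frequencies and the energies all come from one level, B3LYP-D3(BJ)/def2-SVP in the gas phase. This step's reaction energy is -16.6 kcal/mol in electronic energy and -16.3 kcal/mol with zero-point energy: a correction of +0.3 kcal/mol. Every vibration keeps some energy even at absolute zero, its zero-point energy, and the correction is the change of that energy; the number of molecules stays the same, so no free motion is traded for vibration: the correction comes from vibrations that have grown stiffer or softer. Over 17,607 computed steps of every class in which one molecule becomes another (up to 26 non-hydrogen atoms), the corrections have their median at 0.0 kcal/mol; -0.9 kcal/mol to +1.9 kcal/mol holds four in five; for any such step of a class not counted here the rule by the count of molecules lets the electronic reaction energy stand as the estimate; margin 1.9 kcal/mol. For the 127 steps counted in this class alone the correction has a median of +1.0 kcal/mol and spans +0.6 kcal/mol to +1.6 kcal/mol in four cases of five; this step's own correction lies under that range. On a further step of the class the estimate of the reaction energy with zero-point energy is its electronic reaction energy plus 1.0 kcal/mol, with a margin of 0.6 kcal/mol, and at least four in five of the counted corrections lie that near the median; it is the correction's spread that the margin measures: how accurate the reaction energy is at this level is another matter; a class whose margin is over half of its median (0.6 kcal/mol on 1.0 kcal/mol) settles the correction's sign in four cases of five and leaves its size between +0.6 kcal/mol and +1.6 kcal/mol: the sign carries over, the amount does not. This step by the count of molecules: -16.6 kcal/mol unchanged, against -16.3 kcal/mol from the calculation, a gap of 0.3 kcal/mol, inside the count's margin of 1.9 kcal/mol. Worked with the class's median, -16.6 kcal/mol plus 1.0 kcal/mol comes to -15.6 kcal/mol, which lies 0.7 kcal/mol from the computed -16.3 kcal/mol, outside the class's margin of 0.6 kcal/mol; here the rule by the count of molecules comes nearer.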